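On seeing `c1[c:7]([CH:4]=[CH2:8])ccc(c1)C(=O)Nc1ccccc1NC(=O)c1ccc(C(C)(C)C)cc1.C[CH:5]C>>c1c(C(Nc2ccccc2NC(c2ccc(cc2)C(C)(C)C)=O)=O)cc[c:7]([CH:4][CH2:8][CH:5](C)C)c1` the forecaster reasoned that the unpaired electron would come to rest on C4, next to the ring.

As drawn, the step is an addition of a carbon radical to the methylene carbon of a vinyl arene.

What do the structures offer? In the substrate, C4 and C8 make up the vinyl group on ring carbon C7, and C8 is the methylene end. The isopropyl radical carries its unpaired electron on C5, between two methyl groups. One bond forms between the two sides as drawn, C8-C5.

What would the groups around the vinyl unit do? The forecaster reasoned that the para amide carbonyl would be mildly electron-withdrawing and would suit a fairly nucleophilic radical. It judged that this carbonyl would also spread the new radical slightly, and that both effects would lower the barrier a little. The two methyl groups on C5 should make this radical less reactive than a methyl radical. Its nucleophilicity should partly compensate.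

How high should the barrier be? The forecaster argued that trading a pi bond for a sigma bond, with the radical placed beside the ring, would make the step strongly exothermic. Weak contact between the partners should be lost at the saddle point. Tightening their soft motions should also cost entropy and add to the free energy.

How long should the forming bond be? A strongly exothermic step should have an early transition state, with a long forming bond. The forecaster mistakenly held that a secondary radical adding to this kind of alkene should give a bond slightly longer than a less stabilized radical would, whereas a more stabilized radical tends to have a later transition state and a shorter forming bond.

Now the energies. A neural network potential named OrbMol v2 provided energies and geometries. Throughout, the measure is gas-phase free energy (298 K, 1 atm, low modes after Grimme), from the complex of both partners. This addition has a -23.1 kcal/mol reaction energy, between the minima at either end. For the climb to the transition state, the calculation yields a 10.5 kcal/mol barrier. The blind forecast of 8.0 kcal/mol for the barrier came out 2.5 kcal/mol too low. Just one starting conformer and arrangement of the partners was followed.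

What becomes of the vinyl bond? The computed structures have C8-C4 at 1.33 Å at the path's reactant end, C8-C4 at 1.35 Å at the saddle and C8-C4 at 1.49 Å at the product end of the path. The bond toward the ring runs C4-C7 at 1.47 Å at the path's reactant end, C4-C7 at 1.46 Å at the saddle and C4-C7 at 1.40 Å at the path's product end.

One question remains, the new bond. The calculation yields C8-C5 of length 1.54 Å in the path's last minimum and C8-C5 at 2.35 Å in the transition structure. The forecast of 2.32 Å for C8-C5 lay 0.03 Å too short. The potential was fitted to ωB97M-V in def2-TZVPD.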